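`COC[C:3](=[O:2])[N-:9][N+:5]#[C:7]c1ccccc1`

A methoxymethyl group sits on the carbonyl carbon C3 and a phenyl group on the terminal carbon C7 in the reaction `COC[C:3](=[O:2])[N-:9][N+:5]#[C:7]c1ccccc1>>COC[c:3]1[o:2][c:7](-c2ccccc2)[n:5][n:9]1`. The step drawn here, read from left to right, is a ring closure of an N-acyl nitrile imine to a 1,3,4-oxadiazole. Read from its oxygen end, the reactant holds an open chain of five atoms: O2, C3, N9, N5 and C7. O2 is the carbonyl oxygen, double-bonded to C3 and bonded to no other atom. C3 has three neighbours: O2, N9 and the methylene carbon of the methoxymethyl group. N9 bears the formal negative charge, carries no hydrogen and has two neighbours, C3 and N5. N5 bears the formal positive charge and is joined to C7 by a triple bond. C7 has two neighbours as well, N5 and a carbon of the phenyl ring, and it carries no hydrogen. The two formal charges stand on adjacent nitrogens, and the molecule as a whole is neutral. O2 and C7 are the two ends of the chain, so joining them closes a ring: C7-O2 forms, and it is the one new bond of the step. No bond breaks as drawn. The three remaining changes are changes of bond order. C3-O2, drawn double in the reactant, becomes a ring bond. N9-C3, drawn single in the reactant, gains double-bond character. C7-N5, drawn triple in the reactant, also becomes a ring bond. The product carries a new five-membered ring in which O2 bridges C3 and C7, with the methoxymethyl group on C3, the phenyl group on C7 and no formal charge on either nitrogen. Counted from the reactant at its lowest located minimum: electronic energies, gas phase, geometries from B3LYP-D3(BJ)/def2-SVP throughout. This step's barrier is 6.6 kcal/mol at B3LYP-D3(BJ)/def2-SVP and 5.1 kcal/mol at ωB97M-V/def2-TZVP: it moves by -1.5 kcal/mol. Of its class 97 steps are computed alike: for them that move has a median of -1.6 kcal/mol, and eight of ten lie between -2.3 kcal/mol and -1.4 kcal/mol: this step lies inside that span. For a next step of this class computed alike: add the class's median to the barrier at B3LYP-D3(BJ)/def2-SVP and allow for 0.7 kcal/mol: in eight of ten or more of these steps the sum lay that near the barrier at ωB97M-V/def2-TZVP. This step's own sum, 5.0 kcal/mol, misses its barrier at ωB97M-V/def2-TZVP by 0.1 kcal/mol: within the allowance; with nothing added the two barriers lie 1.5 kcal/mol apart; this step is one of the 97 steps counted.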